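`CC/[CH:9]=[CH:2]/[CH2:1][O:8][C:6]#[N:4]`

With N4-C9 to be made and O8-C1 to be broken, what changes at each reacting atom in `CC/[CH:9]=[CH:2]/[CH2:1][O:8][C:6]#[N:4]>>CC[C@H:9]([CH:2]=[CH2:1])[N:4]=[C:6]=[O:8]`?

As drawn, from left to right, this step is a [3,3]-sigmatropic rearrangement of an allylic cyanate or thiocyanate to an isocyanate or isothiocyanate.

The reactant is a straight chain of five carbons that ends in a cyanate. An ethyl group stands on C9, which bears one hydrogen and is joined by a double bond to C2. C2 also bears one hydrogen and is joined by a single bond to C1, a methylene carbon. The ethyl group and C1 stand trans across the double bond as drawn. C1 also bears O8, and O8 is joined by a single bond to C6, the carbon of the cyano group, whose triple bond ends at N4. Neither C6 nor N4 bears a hydrogen. Neither structure as drawn holds a ring or a formal charge.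

Six atoms take part: C1, C2, C9, N4, C6 and O8. They form a stretch with C9 and N4 at its two ends. N4-C9 forms and joins those two ends, while O8-C1 breaks in the middle of the stretch. C2-C9 drops to a single bond and C1-C2 rises to a double bond. N4-C6 drops to a double bond and C6-O8 rises to a double bond. At the saddle point the reacting atoms form a ring of six atoms. The ethyl group takes no part, and no bond to hydrogen is among the changes.

The product is an isocyanate with a vinyl group, made up of C2 and C1, on C9. C9 now bears four different groups: hydrogen, ethyl, vinyl and N4, and it is drawn with one defined configuration.

Both barriers count from the reactant at its lowest located minimum, at B3LYP-D3(BJ)/def2-SVP in the gas phase, with geometries and harmonic frequencies of that level; in this class one molecule passes through the saddle point.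

Added here is the change in zero-point energy, the energy that a molecule's vibrations keep even at absolute zero.

In electronic energy 12.7 kcal/mol, with zero-point energy 11.4 kcal/mol: this reaction's correction comes to -1.3 kcal/mol.

168 reactions of the class are counted: their median correction is -0.9 kcal/mol, and four of five run from -1.4 kcal/mol to -0.6 kcal/mol.

What to try on a further reaction of the class: take off 0.9 kcal/mol, allow a margin of 0.5 kcal/mol; at least four cases in five stayed inside that.

12.7 kcal/mol less 0.9 kcal/mol leaves 11.8 kcal/mol; computed: 11.4 kcal/mol; the gap, 0.4 kcal/mol, lies inside the margin.

How often such an estimate holds was counted on some computed cases of the class; for further cases it may hold less often.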